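`N[C:8](=O)/[C:3](O)=[C:1](/N)[OH:7]`

The ring of four atoms in which the bonds change at the saddle point is C1, C3, C8 and O7, in this step: `N[C:8](=O)/[C:3](O)=[C:1](/N)[OH:7]>>N[C:1]#[C:3]O.N[C:8](=O)[OH:7]`.

In this step, as in every member of its class, a carbon-oxygen bond forms, a carbon-carbon bond breaks, a carbon-oxygen bond breaks and a carbon-carbon double bond becomes a triple bond; the members are steps that start from one molecule, all from a public data set and recomputed here.

Membership goes by the changing bonds and by which of them share an atom, not by what else the molecule bears; the largest member has 10 non-hydrogen atoms.

What is the starting molecule? It is `N[C:8](=O)/[C:3](O)=[C:1](/N)[OH:7]`, an open chain built on the double bond C3-C1. C1 bears an amino group and the hydroxyl oxygen O7. C3 bears another hydroxyl group and C8, the carbon of a primary amide group, with its carbonyl oxygen and its own amino group.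

Where do O7 and C8 stand in the drawing? They stand on one side of the double bond. The drawing puts C8 and the amino group of C1 on opposite sides, and that leaves O7 on the side of C8.

Which bonds change between these atoms? C1-O7 breaks and C3-C8 breaks, which takes O7 off C1 and C8 off C3. C8-O7 forms in the same step, and C3-C1 rises to a triple bond.

What comes out? Two molecules do. In `N[C:1]#[C:3]O` the new triple bond joins C1, bearing the amino group, to C3, bearing the hydroxyl group. In `N[C:8](=O)[OH:7]`, carbamic acid, the new bond C8-O7 gives C8 a hydroxyl group beside its carbonyl oxygen and amino group.

In this class one molecule passes through the saddle point; level, geometries and harmonic frequencies: B3LYP-D3(BJ)/def2-SVP; an ideal gas, 298.15 K, 1 atm; barriers count from the minimum at the reactant end of the path.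

A free energy of activation holds more than the electronic barrier: the changes in zero-point energy and thermal enthalpy, and the entropy change times minus the temperature.

In electronic energy the barrier is 84.7 kcal/mol, in free energy 82.0 kcal/mol: this step's correction comes to -2.7 kcal/mol.

A lone molecule gives up neither its translation nor much of its rotation on the way up, so the entropy term stays small: -0.3 kcal/mol.

78 steps counted for the class: a median correction of -3.0 kcal/mol, four in five between -4.5 kcal/mol and -2.0 kcal/mol; this step's correction lies inside that range.

On a further step of the class take 3.0 kcal/mol off the electronic barrier and keep a margin of 1.5 kcal/mol: that held in at least four of five counted steps.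

Applied here the rule yields 81.7 kcal/mol, the calculation 82.0 kcal/mol; that leaves 0.3 kcal/mol, which is inside the margin.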